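I keep seeing a barrier quoted for this step, `F[B-:6](F)([CH2:4][CH:5]=[CH2:2])[N+:3](Cc1ccc(Cl)cc1)=[CH2:8]>>F[B:6](F)[N:3](Cc1ccc(Cl)cc1)[CH2:8][CH2:2][CH:5]=[CH2:4]`: which number is it, and from where is it counted?

Start with the bonds: C2-C8 forms and C4-B6 breaks. Beside them, C5-C4 rises to a double bond, while C2-C5 and N3-C8 each drop to a single bond. Now trace the atoms in the reactant. C8 is bonded to N3, N3 to B6, B6 to C4, C4 to C5 and C5 to C2, so the new bond C2-C8 closes a circuit of six atoms. B6 keeps its two fluorines and N3 keeps the chlorobenzyl group. In the reactant, B6 carries a formal negative charge and N3 a formal positive one; in the product, both are neutral.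

As drawn, from left to right, this step is a transfer of the allyl group from boron to the imine carbon within the adduct of an allylborane with an imine, over a ring of six, giving an aminoborane.

At the saddle point, the six atoms of the ring lie roughly as in the boat form of cyclohexane. So there is one pass to cross, and your question splits in three. How high is it? From which point do we measure it? And what happens to the number when we keep the structures and change the method?

We need a convention for the energies: the level is ωB97M-V/def2-TZVP//B3LYP-D3(BJ)/def2-SVP in the gas phase, the energies are given in electronic energy and a barrier is counted from the reactant at its lowest located minimum, unless something else is named. On that count, the step has a 17.0 kcal/mol barrier in electronic energy above the reactant at its lowest located minimum at ωB97M-V/def2-TZVP//B3LYP-D3(BJ)/def2-SVP in the gas phase.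

Now look at the starting point. The zero we just used is the reactant at its lowest located minimum, but the path itself begins at a minimum of its own. The same saddle point also has a 15.0 kcal/mol barrier in electronic energy above the minimum at the reactant end of the path at ωB97M-V/def2-TZVP//B3LYP-D3(BJ)/def2-SVP in the gas phase.

Next, hold the geometries still and change only the level. Side by side, one set of structures, the saddle point and the minima on both sides as optimised at B3LYP-D3(BJ)/def2-SVP, gives a barrier in electronic energy above the reactant at its lowest located minimum in the gas phase of 12.0 kcal/mol at B3LYP-D3(BJ)/def2-SVP, 15.5 kcal/mol at M06-2X/6-311+G(d,p), 15.9 kcal/mol at M06-2X/def2-TZVP, 16.3 kcal/mol at ωB97X-D/def2-TZVP and 17.0 kcal/mol at ωB97M-V/def2-TZVP.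

Each of these can also be set against the level that produced the geometries. Take them in turn. For the opening comparison, in electronic energy in the gas phase, the change from B3LYP-D3(BJ)/def2-SVP to M06-2X/6-311+G(d,p)//B3LYP-D3(BJ)/def2-SVP raises the barrier, counted from the reactant at its lowest located minimum, by 3.5 kcal/mol. Next, in electronic energy in the gas phase, the change from B3LYP-D3(BJ)/def2-SVP to M06-2X/def2-TZVP//B3LYP-D3(BJ)/def2-SVP raises the barrier, counted from the reactant at its lowest located minimum, by 3.9 kcal/mol. And for the remaining comparison, in electronic energy in the gas phase, the change from B3LYP-D3(BJ)/def2-SVP to ωB97X-D/def2-TZVP//B3LYP-D3(BJ)/def2-SVP raises the barrier, counted from the reactant at its lowest located minimum, by 4.3 kcal/mol.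

Where does the step lead? The path ends at the aminoborane `C=CCCN(Cc1ccc(Cl)cc1)B(F)F`.

The step has a reaction energy of -25.8 kcal/mol in electronic energy between the minima at the two ends of the path at ωB97M-V/def2-TZVP//B3LYP-D3(BJ)/def2-SVP in the gas phase.

It also has a reaction energy of -25.4 kcal/mol in electronic energy between the minima at the two ends of the path at B3LYP-D3(BJ)/def2-SVP in the gas phase.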